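`COC(=O)[c:1]1c(=O)o[cH:9][cH:6][cH:3]1.c1csc([CH:8]=[CH2:4])c1`

Bonds to make: C1-C4 and C9-C8, in `COC(=O)[c:1]1c(=O)o[cH:9][cH:6][cH:3]1.c1csc([CH:8]=[CH2:4])c1>>COC(=O)[C@:1]12C(=O)O[C@H:9]([CH:6]=[CH:3]1)[C@@H:8](c1cccs1)[CH2:4]2`. As drawn, from left to right, this step is a Diels-Alder reaction of a 2-pyrone with an alkene.

Two bonds form, and no bond is cut outright, so the rest of the bookkeeping is a shift of double bonds. Keep the atoms straight. The diene partner, `COC(=O)[c:1]1[cH:3][cH:6][cH:9]oc1=O`, is the pyrone, a six-membered ring. Walk round it from C1 to the lactone carbonyl carbon, on to the ring oxygen, then C9, C6, C3 and back to C1. The diene part is C1, C3, C6 and C9, with C1 and C9 as its two ends. The alkene partner, `[CH2:4]=[CH:8]c1cccs1`, is a vinyl group on a thiophene ring, attached at the ring carbon next to sulfur. C8 is the vinyl carbon that carries the thiophene ring and one hydrogen; C4 is the methylene end.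

What sits at the reacting atoms: C1 carries the methyl ester group and is also bonded to the lactone carbonyl carbon, which leaves it with no hydrogen. C9 carries one hydrogen and the ring oxygen. C3 and C6 carry one hydrogen each. The pairing as drawn puts the ester-bearing C1 on the methylene C4, and the oxygen-bearing C9 on the thiophene-bearing C8.

Now the account of the step. C1-C3 drops to a single bond. C6-C9 drops to a single bond. C4-C8 drops to a single bond. C3-C6 rises to a double bond. The product is `COC(=O)[C@@:1]12[CH:3]=[CH:6][C@@H:9](OC1=O)[C@@H:8](c1cccs1)[CH2:4]2`. In it C1, C3, C6, C9, C8 and C4 make up a six-membered carbocycle, with C3-C6 as its one double bond. The lactone carbonyl and the ring oxygen stay in place and now form a bridge from C1 to C9. C1 ends up with four carbon neighbours: the ester carbon, the lactone carbonyl carbon, C3 and C4. C4 is a ring methylene between C1 and C8. C1, C9 and C8 are drawn as stereocentres.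

How far have C1-C4 and C9-C8 come at the saddle point, and where does this step stand among its like?

A bond's progress is the share made of its change in Wiberg bond order from end to end of the path; the energies, electronic, in the gas phase, at B3LYP-D3(BJ)/def2-SVP, count from the complex of the two partners. The step has a barrier of 25.9 kcal/mol and a reaction energy of -11.3 kcal/mol. The saddle point in numbers: C1-C4 2.14 Å (bond order 0.43) and C9-C8 2.21 Å (bond order 0.37). There the two forming bonds have come 42% of their way on the mean; in its class, 181 steps computed alike, the median is 40% and eight of ten lie between 37% and 43%: this step lies at the upper edge of that span, within a point of its end. Halved at the median of their reaction energies, -14.4 kcal/mol, these steps show a median of 40% at the saddle points of the more downhill half and of 41% in the other half: within a point of each other: in this class the two halves do not part; this step is of the less downhill half. Three classes, computed alike and ordered by their median reaction energies, each with that median and, behind it, the median of how far the bonds have come at its saddle points: 131 steps of the kind a 1,3-dipolar cycloaddition of an azomethine ylide to an alkyne: -67.7 kcal/mol, 20%; this step's own class, 181 steps: -14.4 kcal/mol, 40%; 92 steps of the kind an uncatalysed transfer of two hydrogens from an alcohol to an imine: +4.0 kcal/mol, 51%. On a next step of this step's class allow for 3 points to either side of the class's median: eight of ten or more of its steps lie within that. B3LYP-D3(BJ)/def2-SVP puts this step's reaction energy too high: on the same geometries ωB97M-V/def2-TZVP gives -21.0 kcal/mol. At ωB97M-V/def2-TZVP the median reaction energy for this step's class would be about -21 kcal/mol in place of -14.4 kcal/mol.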